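Notes on this one, structures first: `CC[C:1](C)([OH:7])[NH:9][C:8](C)=O>>C[C:8](=O)[OH:7].[H]/[N:9]=[C:1](\C)CC`. C1 is a saturated carbon with four different groups on it: a methyl group, an ethyl group, the hydroxyl oxygen O7 and the nitrogen N9. N9 carries one hydrogen and links C1 to the acetyl carbon C8, and C8 has a methyl group and a carbonyl oxygen. The steps classed with this one are steps that start from one molecule, taken from two public data sets and computed anew; they share one pattern of bonds with it: a carbon-oxygen bond forms, a carbon-nitrogen bond breaks, a carbon-oxygen bond breaks and a carbon-nitrogen single bond becomes a double bond. Membership goes by the changing bonds and by which of them share an atom, not by what else the molecule bears; the largest member has 10 non-hydrogen atoms.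

The reactant is one open-chain molecule, and the step splits it into two. C1-O7 breaks and C8-O7 forms, so O7 passes from C1 to C8. N9-C8 breaks, which takes the acetyl carbon off the nitrogen, and C1-N9 rises to a double bond. At the saddle point the reacting atoms C1, O7, C8 and N9 form a ring of four atoms. The products are acetic acid, where C8 now bears O7 beside its carbonyl oxygen and methyl group, and an imine, where C1 bears the methyl group, the ethyl group and a double bond to N9, and N9 bears a hydrogen.

In this class one molecule passes through the saddle point; its barriers here are measured from the minimum at the reactant end of the path, at B3LYP-D3(BJ)/def2-SVP, gas phase, on that level's own geometries and harmonic frequencies. To the electronic barrier is added the change in zero-point energy, the energy that a molecule's vibrations keep even at absolute zero. A correction of -2.2 kcal/mol leads from this step's barrier of 55.7 kcal/mol in electronic energy to 53.5 kcal/mol with zero-point energy. 134 steps counted for the class: a median correction of -3.2 kcal/mol, four in five between -4.0 kcal/mol and -2.3 kcal/mol; this step's correction lies over that range. For a further step of the class: its electronic barrier less 3.2 kcal/mol, margin 0.9 kcal/mol: enough in at least four of five counted steps. On this step the rule predicts 52.5 kcal/mol, the calculation finds 53.5 kcal/mol, 1.0 kcal/mol away, outside the margin.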